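The bonds at stake can be read from `CC[C:8]#[N+:9][O-:1].C/[CH:6]=[CH:4]/C=O>>CC[C:8]1=[N:9][O:1][C@@H:6](C)[C@@H:4]1C=O`: C8-C4 and O1-C6 have to be made, and no bond is lost outright. C8-N9 is a triple bond on the left and a double bond on the right, and C4-C6 drops to a single bond. One partner is a nitrile oxide: C8 carries an ethyl group and is joined to N9, which bears a formal positive charge, and N9 is joined to O1, which bears a formal negative charge. The other partner is an unsaturated aldehyde: C6 carries a methyl group, C4 carries the formyl group, and the two carbons are joined by a double bond drawn trans. The chain C8, N9, O1 offers two ends, C8 and O1, and the alkene offers two ends, C4 and C6, so two pairings exist. The product as drawn holds the pairing in which C8 is bonded to C4, the formyl-bearing carbon, and O1 to C6, the methyl-bearing carbon. The ring of the product contains five atoms: C8, N9, O1, C6 and C4. In this ring C8 keeps the ethyl group and has a double bond to N9, N9 and O1 bear no formal charge, and O1 stands between N9 and C6. C4 and C6 are stereocentres of the product, each with one hydrogen. The carbonyl of the formyl group and the ethyl group are drawn unchanged on both sides, so neither takes part in the bond changes. Both C8-C4 and O1-C6 form in the same step, and at its saddle point the reacting atoms form a ring of five atoms; in the transition state the carbonyl of the formyl group is s-trans to the reacting C4-C6 double bond. Energies are electronic, at B3LYP-D3(BJ)/def2-SVP; the barrier is counted from the complex of the two partners; each number in a solvent rests on single points at the gas-phase geometries and is set against the gas phase; 0.5 kcal/mol or less counts as about the same. The calculation assigns this step a barrier of 14.9 kcal/mol in the gas phase. In acetonitrile the conductor-like model raises the barrier by 0.1 kcal/mol and SMD raises it by 0.1 kcal/mol: both count as about the same as in the gas phase. In toluene the conductor-like model leaves the barrier unchanged to the tenth of a kcal/mol and SMD raises it by 0.5 kcal/mol: both count as about the same as in the gas phase. Between the two solvents in the conductor-like model the barrier differs by 0.1 kcal/mol, which counts as about the same. By charge is meant the IAO charge. The labelled atoms are C8, N9 and O1 of the nitrile oxide and C4 and C6 of the alkene, and at them C8-C4 and O1-C6 form, C8-N9 drops to a double bond and C4-C6 drops to a single bond. The labelled atoms bear 0.11 e less charge, whatever its sign, at the transition state than at the reactant end of the path. In every 100 steps computed alike whose labelled atoms bear over 0.10 e less charge, signs aside, at the transition state, acetonitrile in the conductor-like model lowers the barrier in 31, raises it in 33 and leaves it about the same in 36: this step belongs to the 36 with about the same barrier; in SMD acetonitrile leaves this step's barrier about the same.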